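`C[C:6]([N+](=O)[O-])=[CH2:7].C[C:8](=[O:4])[O:9][OH:5]`

The alkene `[CH2:7]=[C:6](C)[N+](=O)[O-]` carries a nitro group and a methyl group on C6, and C7 is a bare methylene end. The oxygen donor is a peroxy acid, whose terminal oxygen O5 bears H5 and is joined through O9 to the carbonyl carbon C8. The bonds C7-O5, C6-O5 and H5-O4 form, the bonds O5-H5 and O5-O9 break, and the products are the epoxide `C[C@:6]1([N+](=O)[O-])[CH2:7][O:5]1` and a carboxylic acid. The one change sits on C8: a methyl group in `C[C:8](=[O:4])[O:9][OH:5]`, a trifluoromethyl group in `[O:4]=[C:8]([O:9][OH:5])C(F)(F)F`. C8 neither gains nor loses a neighbour in this step; its neighbours O4 and O9 each do, O4 taking up H5 and O9 giving up O5.

The forecaster reasoned that the trifluoromethyl group would pull electron density from the carbonyl and the peroxide oxygens. That pull was expected to make O5 a stronger electrophile and to weaken O5-O9. The departing fragment should carry a developing negative charge, and the trifluoromethyl group should stabilise it. The forecaster argued that the methyl group would make the peroxy acid a poorer oxygen donor for an electron-poor alkene. The forecaster expected the trifluoromethyl member to have the lower barrier, and it guessed a definite size for the gap.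

The level is ωB97M-V/def2-TZVP//B3LYP-D3(BJ)/def2-SVP in the gas phase and the energies are given in electronic energy, unless something else is named; a barrier is counted from the separated molecules. On the direction of the effect, the blind forecast that the trifluoromethyl member would have the lower barrier holds: the barrier in electronic energy above the separated molecules at ωB97M-V/def2-TZVP//B3LYP-D3(BJ)/def2-SVP in the gas phase for the methyl member, 30.6 kcal/mol, is higher than that for the trifluoromethyl member, 24.9 kcal/mol. The blind forecast of 4.0 kcal/mol for the gap by which the trifluoromethyl member would lie below the other, both barriers taken in electronic energy above the separated molecules at ωB97M-V/def2-TZVP//B3LYP-D3(BJ)/def2-SVP in the gas phase, came out 1.7 kcal/mol too small, which counts as a hit. In the calculation, the barrier in electronic energy above the separated molecules at ωB97M-V/def2-TZVP//B3LYP-D3(BJ)/def2-SVP in the gas phase of the methyl member lies 5.7 kcal/mol above that of the trifluoromethyl member.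

By bond order is meant the Wiberg bond order in the IAO basis, at B3LYP-D3(BJ)/def2-SVP. Each member reaches a saddle point, and the transition state is early in both members. The methylene end meets O5 at C7-O5, where C7-O5 at the transition state of the trifluoromethyl member, 1.90 Å, is longer than that bond at the transition state of the methyl member, 1.81 Å. In bond order, the share of its change in bond order that C7-O5 has made at the transition state of the trifluoromethyl member, 45%, is smaller than that at the transition state of the methyl member, 52%. The other new bond to the alkene is C6-O5, and C6-O5 at the transition state of the methyl member, 2.23 Å, is longer than that bond at the transition state of the trifluoromethyl member, 2.18 Å. At the transition state of the trifluoromethyl member, C6-O5 is less advanced than C7-O5, and at the transition state of the methyl member, C7-O5 is further along than C6-O5.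

Then H5 passes from O5 to O4, with O5-H5 breaking and H5-O4 forming. For the forming H5-O4, H5-O4 at the transition state of the methyl member, 1.60 Å, is shorter than that bond at the transition state of the trifluoromethyl member, 1.69 Å. For O5-H5, the share of its change in bond order that O5-H5 has made at the transition state of the methyl member, 10%, is larger than that at the transition state of the trifluoromethyl member, 4%. Across the rest of the breaking and forming bonds, the two members are about the same in the O5-H5 distance, the O5-O9 distance, the share of its change in bond order that C6-O5 has made, the share of its change in bond order that H5-O4 has made and the share of its change in bond order that O5-O9 has made, all at the transition state. O5-O9 and C7-O5 are about equally far along at the transition state of the trifluoromethyl member, and C7-O5 is further along than H5-O4 at the transition state of the trifluoromethyl member. At the transition state of the methyl member, O5-O9 is further along than H5-O4.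

The step ends in the epoxide and the carboxylic acid of each member, and the reaction energy in electronic energy between the separate, relaxed molecules of the two sides at ωB97M-V/def2-TZVP//B3LYP-D3(BJ)/def2-SVP in the gas phase for the methyl member, -49.4 kcal/mol, is higher than that for the trifluoromethyl member, -52.8 kcal/mol. Does the barrier go along with the C7-O5 distance at the transition state in this pair?

In this pair the lower barrier in electronic energy above the separated molecules at ωB97M-V/def2-TZVP//B3LYP-D3(BJ)/def2-SVP in the gas phase goes with the longer C7-O5 distance at the transition state.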